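How far apart do two kinds of calculation put the barrier of `C/[C-:7]=C(\N)[N+:3](C)(N)[CH3:5]>>C[C:7](=C(N)[N:3](C)N)[CH3:5]`, and what do I allow for on a next step of its kind?

C5-C7 has to form and C5-N3 has to break. The steps classed with this one are steps that start from one molecule, taken from a public data set and computed anew; they share one pattern of bonds with it: a carbon-carbon bond forms and a carbon-nitrogen bond breaks. The class takes in which changing bonds share an atom and leaves out all else in a structure; in size the members go up to 10 non-hydrogen atoms.

Both changing bonds meet at C5, the carbon of a methyl group. The reactant is a single molecule that carries two formal charges, a plus on N3 and a minus on C7. N3 has four substituents: the methyl carbon C5, a second methyl group, an amino group and a vinylic carbon. That vinylic carbon carries an amino group of its own and is doubly bonded to C7. Beyond this double bond, C7 bears one methyl group and no hydrogen. N3 and C7 have no bond to each other, and the path of bonds between them runs through the vinylic carbon. The product is neutral. The new C5-C7 bond gives C7 two methyl groups, and N3, with C5-N3 lost, is an uncharged nitrogen bearing one methyl group, its amino group and the vinylic carbon.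

On geometries from B3LYP-D3(BJ)/def2-SVP throughout: electronic energies in the gas phase, with barriers from the minimum at the reactant end of the path. From B3LYP-D3(BJ)/def2-SVP to ωB97M-V/def2-TZVP this step's barrier goes from 40.7 kcal/mol to 45.4 kcal/mol: by +4.7 kcal/mol. That move has a median of +0.3 kcal/mol in its class (155 steps computed alike) and runs from -5.1 kcal/mol to +6.3 kcal/mol in eight of ten: this step lies inside that span. A small median move, +0.3 kcal/mol: the allowance is what to mind; what carries over to a next step computed alike is the barrier at B3LYP-D3(BJ)/def2-SVP plus the class's median, with an allowance of 6.0 kcal/mol, as an estimate of the barrier at ωB97M-V/def2-TZVP: it held in eight of ten or more of these steps. With nothing added this step's barrier at B3LYP-D3(BJ)/def2-SVP lies 4.7 kcal/mol from the one at ωB97M-V/def2-TZVP; the class's median brings it to 41.0 kcal/mol, which is 4.4 kcal/mol off: within the allowance. This step belongs to the 155 steps counted.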